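Two molecules meet on the left of the reaction. In `COC(=O)CC[S:5]C` the sulfur S5 carries a methyl group and a chain of two methylene groups that runs on to an ester group. In `C=CC[CH2:4][Br:2]` the methylene carbon C4 carries the bromine Br2 and a chain of three carbons that ends in a carbon-carbon double bond. The reaction as drawn is `COC(=O)CC[S:5]C.C=CC[CH2:4][Br:2]>>C=CC[CH2:4][S@+:5](C)CCC(=O)OC.[Br-:2]`. The step drawn here, read from left to right, is a bimolecular alkylation of a sulfide by an alkyl halide to a sulfonium salt.

Two bonds change: S5-C4 forms and C4-Br2 breaks. So C4 exchanges Br2 for S5 as its neighbour. On the right S5 carries three different carbon groups and a formal positive charge, and Br2 stands alone as bromide with a formal negative charge. The ester group and the double bond stand unchanged on the right, and neither holds a reacting atom.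

What remains open can be read only from the energies and the bonds along the path. Barriers are counted from the complex of the two partners; unless something else is named they are given in electronic energy, in a conductor-like polarizable continuum model of acetonitrile, at B3LYP-D3(BJ)/ma-def2-SVP (with p functions on hydrogen); the geometries were optimised in that medium too. Bond orders are Wiberg bond orders in the IAO basis. Along the path the bonds change in one stage.

The two bonds to follow are S5-C4 and C4-Br2, each with its length and its bond order. Take the three atoms S5, C4 and Br2 on the climb. At 25% of the stretch of the path in which the bonds change the electronic energy at B3LYP-D3(BJ)/ma-def2-SVP (with p functions on hydrogen) in a conductor-like polarizable continuum model of acetonitrile is 11.4 kcal/mol above the complex of the two partners, with S5-C4 at 2.77 Å (bond order 0.14), C4-Br2 at 2.32 Å (0.71).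

The next place to ask about is the saddle point itself. Where does the transition state lie? The transition state comes at 46% of the stretch of the path in which the bonds change.

How far have the two bonds changed there, taken on average? The two forming and breaking bonds have made 44% of their change in bond order at the transition state, on average: by that measure (under 40% early, over 60% late) it is central; where it lies on the way, in per cent of the stretch, is another measure.

How high does the transition state stand? The calculation gives a 14.2 kcal/mol barrier in electronic energy above the complex of the two partners at B3LYP-D3(BJ)/ma-def2-SVP (with p functions on hydrogen) in a conductor-like polarizable continuum model of acetonitrile. Right beside it stands a 20.1 kcal/mol barrier in electronic energy above the complex of the two partners at ωB97M-V/def2-TZVP//B3LYP-D3(BJ)/ma-def2-SVP (with p functions on hydrogen) in a conductor-like polarizable continuum model of acetonitrile.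

And past the barrier, where do S5, C4 and Br2 stand? At 95% of the stretch of the path in which the bonds change the electronic energy at B3LYP-D3(BJ)/ma-def2-SVP (with p functions on hydrogen) in a conductor-like polarizable continuum model of acetonitrile is 0.2 kcal/mol below the complex of the two partners, with S5-C4 at 2.03 Å (bond order 0.85), C4-Br2 at 2.98 Å (0.06).

The point at 95% of that stretch is not the path's end: its energy stands 10.9 kcal/mol above the minimum at the product end of the path. The step has a -11.1 kcal/mol reaction energy in electronic energy between the minima at the two ends of the path at B3LYP-D3(BJ)/ma-def2-SVP (with p functions on hydrogen) in a conductor-like polarizable continuum model of acetonitrile.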